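The step as drawn: `N#C/N=C1/SCCN1C(=O)c1coc(-c2cc[c:1]([Br:5])cc2)n1.[Cu:4]<-1([N:2]2CCCC2=[O:6])<-[NH:3](CC[NH]1C)C>>[Cu:4]<-1([N:2]2CCCC2=[O:6])([Br:5])(<-[NH](C)CC[NH:3]1C)[c:1]1ccc(-c2occ(n2)C(N2/C(SCC2)=N\C#N)=O)cc1`. Start at the cyano group on the imine nitrogen of the thiazolidine ring, pass through the ring nitrogen to the carbonyl and on to the oxazole, then cross to the benzene ring, where C1 carries Br5 para to the oxazole. The other partner is the copper complex. At the start Cu4 holds dimethylethylenediamine and a deprotonated pyrrolidinone. N2 is the ring nitrogen of that pyrrolidinone, O6 is its carbonyl oxygen, and H3 sits on an amine nitrogen of the diamine. At the start the two drawn molecules form a single complex. The aryl halide is not yet bound to Cu4 at the start, and its approach is part of the climb. What happens here is the cleavage of an aryl-halogen bond at a neutral copper complex, an oxidative addition. In the drawing Cu4-C1 and Cu4-Br5 form while C1-Br5 breaks. Both energies and geometries were produced by OrbMol v2 (a neural network potential). All three points were computed with paired spins, as a singlet.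

The forecaster was given the drawing, the kind of step, the method and a note on the starting form, and no number. The forecaster read Cu4 as an electron-rich, three-coordinate centre and took the anionic N2 as the main driver, its charge lifting the filled metal orbitals to push electrons into the antibonding orbital of C1-Br5. The amine donors gave sigma donation alone, and H3 seemed able to offer a weak contact to Br5 or O6. The forecaster reasoned that the electron-poor oxazole para to C1, drawn on further by the acyl group, made this aryl bromide more reactive than a plain one. Even so, the forecaster judged the carbon-bromine bond strong, the oxidation of copper costly, and the lost contact between complex and substrate a further cost. It expected the crowded five-coordinate product, its new bonds only partly repaying the broken one and the difficult oxidation, to lie clearly uphill. It reasoned that an uphill step pointed to a late, three-centred saddle point, with Cu4-C1 almost formed and C1-Br5 well stretched.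

Here is what the calculation found. C1-Br5 moves from 1.89 Å at the outset to 2.29 Å at the top and to 2.88 Å at the finish. The guess for C1-Br5 at the saddle, 2.25 Å, was 0.04 Å too short. At the top Cu4-C1 is 1.98 Å, at the finish 1.90 Å. The forecast of 1.99 Å for Cu4-C1 at the transition state turned out 0.01 Å too long. Cu4-Br5 moves from 2.34 Å at the top to 2.32 Å at the finish. At the top Cu4-N2 is 2.10 Å, at the finish 2.09 Å. At the top the angle C1-Cu4-Br5 is 63°, at the finish 85°. The angle N2-Cu4-C1 moves from 111° at the top to 100° at the finish. The contact H3···O6 is 4.0 Å at the outset, 1.7 Å at the top and 1.7 Å at the finish.

OrbMol v2 was fitted to ωB97M-V/def2-TZVPD; a small network taught at that level on like steps corrected the electronic energies. The electronic energies hold no zero-point energy. The zero is the first minimum, in gas-phase electronic energy, unless said otherwise. The climb meets a barrier of 25.0 kcal/mol in electronic energy. A single arrangement and conformer of the partners was followed, and a lower one is not ruled out. The guess of 26.0 kcal/mol for the barrier in electronic energy proved 1.0 kcal/mol too high. The step ends 21.6 kcal/mol above its start in electronic energy. For end minus start in electronic energy the forecast was 12.0 kcal/mol, 9.6 kcal/mol too low. The finish sits behind a return barrier of 3.4 kcal/mol in electronic energy. Thermal terms stem from the potential without the correction. Those terms give 23.8 kcal/mol as the free energy of activation at 298 K and one atmosphere (low modes treated after Grimme). The free energy of the step at 298 K comes to 20.6 kcal/mol. Only this step of the cycle was computed.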